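In the reactant `C[C@@:8]1(Oc2ccccc2)[CH:2]=[CH:6][O:4]1`, C8 bears a methyl group and a phenoxy group, and each of C2 and C6 bears one hydrogen. The step as drawn is `C[C@@:8]1(Oc2ccccc2)[CH:2]=[CH:6][O:4]1>>C/[C:8](Oc1ccccc1)=[CH:2]\[CH:6]=[O:4]`. As drawn, from left to right, this step is a four-electron ring opening of a 2H-oxete. The four-membered ring of the reactant consists of O4, C6, C2 and C8, with a double bond between C2 and C6. C8 is a stereocentre, and its four substituents are the methyl group, the phenoxy oxygen, O4 and C2. The O4-C8 bond breaks, and the ring opens to a chain. C2-C8 rises to a double bond. C6-C2 drops to a single bond. O4-C6 rises to a double bond. The product `C/[C:8](=[CH:2]\[CH:6]=[O:4])Oc1ccccc1` is an unsaturated aldehyde, in which C6, its hydrogen and O4 make up the aldehyde group on C2. C8 is now an alkene carbon and no stereocentre. The drawing places the methyl group and C6 on the same side of the C2-C8 double bond, with the phenoxy group opposite C6. Each barrier stands above the reactant at its lowest located minimum; the geometries are those optimised in the gas phase, and a solvent model enters by single-point energies on them; the level is B3LYP-D3(BJ)/def2-SVP throughout, and the kind of energy is electronic. For this step a barrier of 11.1 kcal/mol in the gas phase stands beside one of 9.9 kcal/mol in a conductor-like polarizable continuum model of acetonitrile, a shift of -1.2 kcal/mol with the change of medium. Across the 318 steps counted in this class, this change of medium moves the barrier by -1.7 kcal/mol in the median; -2.4 kcal/mol to -0.8 kcal/mol covers eight of ten steps; this step, itself counted, lies within that span. If a further step of this class is in question, the estimate of the barrier in the conductor-like model of acetonitrile is the value in the gas phase less 1.7 kcal/mol; the margin that goes with the estimate is 0.9 kcal/mol (so far does the span reach from its median); the margin is on the shift alone, not on how true the continuum model is; with 0.9 kcal/mol of margin on 1.7 kcal/mol, eight cases of ten share the sign of the shift, while its size runs from -2.4 kcal/mol to -0.8 kcal/mol. On the present step 11.1 kcal/mol less 1.7 kcal/mol comes out at 9.4 kcal/mol; in the conductor-like model of acetonitrile the calculation finds 9.9 kcal/mol, so that 0.5 kcal/mol lies between the two, inside the margin; without the 1.7 kcal/mol of the rule the gap is 1.2 kcal/mol.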